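`O=c1o[cH:8][cH:2][cH:5][c:7]1C(F)(F)F.c1coc([C:6]#[CH:9])n1>>O=C1O[C@@H:8]2[CH:2]=[CH:5][C@@:7]1(C(F)(F)F)[CH:9]=[C:6]2c1ncco1`

`O=c1o[cH:8][cH:2][cH:5][c:7]1C(F)(F)F.[CH:9]#[CH:6]>>O=C1O[C@H:8]2[CH:2]=[CH:5][C@:7]1(C(F)(F)F)[CH:9]=[CH:6]2`

Each of the two reactions drawn here, read from left to right, is a Diels-Alder reaction of a 2-pyrone with an alkyne.

The oxazol-2-yl member and the hydrogen member start from one and the same pyrone: a six-membered ring of five carbons and one oxygen, with a carbonyl group in the ring and a trifluoromethyl group on the ring carbon beside that carbonyl. The diene of this pyrone runs C7, C5, C2, C8, where C7 carries the trifluoromethyl group and C8 is bonded to the ring oxygen. Its partner in each member is an alkyne with the triple bond C9-C6. In both members C7-C9 forms, C8-C6 forms, and no bond breaks. In the same step C5-C2 rises to a double bond, C7-C5 drops to a single bond, C2-C8 drops to a single bond, and C9-C6 drops to a double bond. The one group that differs stands on C6. In the oxazol-2-yl member C6 carries an oxazole ring, bonded through the ring carbon between oxygen and nitrogen; in the hydrogen member C6 carries a hydrogen atom. The varied group therefore sits directly on an atom that gains a bond. C9 carries a hydrogen atom in both members. Each product is a bicyclic lactone with C7 and C8 as bridgeheads, linked by three bridges: the ester unit, C5 with C2, and C9 with C6.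

The numbers compared are electronic energies at B3LYP-D3(BJ)/def2-SVP; a barrier means, for both members, the height above the separated molecules; each structure is the one optimised in the gas phase, with the solvent model added by a single-point calculation; a gap is called only where it is larger than 1.0 kcal/mol. In the gas phase the barrier is 13.5 kcal/mol for the oxazol-2-yl member and 17.9 kcal/mol for the hydrogen member; the gap is 4.4 kcal/mol, and the lower barrier is the oxazol-2-yl member's. In a conductor-like polarizable continuum model of toluene one finds a barrier of 15.5 kcal/mol for the oxazol-2-yl member and of 18.8 kcal/mol for the hydrogen member; between the two lies a gap of 3.3 kcal/mol, the oxazol-2-yl member being the lower. Going from the gas phase to the conductor-like model of toluene, the barrier of the oxazol-2-yl member moves by +2.0 kcal/mol, that of the hydrogen member by +0.9 kcal/mol; the gap between the two, counted as the hydrogen member's barrier less the oxazol-2-yl member's, changes from +4.4 kcal/mol to +3.3 kcal/mol, by 1.1 kcal/mol. For the 533 pairs counted in this class, which 315 reactions make up, a gap moves by 0.2 kcal/mol in the median where a barrier moves by 0.7 kcal/mol (sizes alone), and by 0.5 kcal/mol or less in eight pairs of ten; where the gap is called in the gas phase, in 344 pairs, the order holds in the conductor-like model of toluene in 320, turns in none and is too close to call in 24; this pair is among those counted. Where a further pair of the class comes in, take the gap in the gas phase as the estimate of the gap in the conductor-like model of toluene, usually to within 0.5 kcal/mol; a single barrier is another matter: its median move, 0.7 kcal/mol, is at least twice the gap's, 0.2 kcal/mol; what is counted is what the change of medium does to a pair's gap, not the error of the continuum model. Worked on this pair: a move of 1.1 kcal/mol, beyond the allowance of 0.5 kcal/mol; the pair's order holds: the oxazol-2-yl member has the lower barrier in the gas phase and in the conductor-like model of toluene.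

How often such an estimate holds was counted on some computed cases of the class; for further cases it may hold less often.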